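In `[CH2:3]=[S+:1][O-:8].C=CC(=O)[CH:5]=[CH2:6]>>C=CC(=O)[C@@H:5]1[CH2:3][S:1][O:8][CH2:6]1` two bonds form, C3-C5 and O8-C6, and C3-S1 and C5-C6 each drop to a single bond; no bond breaks as drawn. The step drawn here, read from left to right, is a 1,3-dipolar cycloaddition of a sulfine (a thiocarbonyl oxide) to an alkene.

The sulfine is a chain of three atoms. Its methylene carbon, C3, bears two hydrogens and is double-bonded to S1, and S1 is single-bonded to O8. S1 carries the formal positive charge and O8 the formal negative charge. S1-O8 is drawn as a single bond on both sides of the arrow, and S1 stands between C3 and O8 throughout.

The other molecule is a divinyl ketone, a carbonyl carbon flanked by two vinyl groups. One of these vinyl groups reacts. Its inner carbon, C5, bears one hydrogen and the carbonyl carbon, and its terminal carbon, C6, is a methylene end with two hydrogens. The carbonyl group and the second vinyl group have no bond on the list of changes, and both are drawn unchanged on the right of the arrow.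

The two ends of the sulfine chain meet the two carbons of the reacting double bond: the methylene carbon C3 joins C5, the carbon that bears the carbonyl group, and O8 joins the methylene end C6. At the saddle point the reacting atoms form a ring of five atoms, and the arrangement is endo, with the carbonyl group s-cis to the reacting double bond.

The product holds a new saturated five-membered ring of three carbons, one sulfur and one oxygen, with sulfur and oxygen adjacent. S1 and O8 carry no formal charge in it, and C5 now bears a hydrogen, C3, C6 and the carbonyl carbon, which keeps its vinyl group.

Gas phase, electronic energies, barriers from the separated molecules; the geometries come from B3LYP-D3(BJ)/def2-SVP. At M06-2X/def2-TZVP this step's barrier is 14.1 kcal/mol, at ωB97M-V/def2-TZVP 15.2 kcal/mol: a move by +1.1 kcal/mol. Over 435 steps of the class, computed alike, that change has a median of +0.3 kcal/mol; its middle eight tenths run from -0.3 kcal/mol to +0.8 kcal/mol: this step lies over the upper end of that span. A small median move, +0.3 kcal/mol: what counts on a next step of this class computed alike is the allowance, 0.6 kcal/mol around the barrier at M06-2X/def2-TZVP with the median added: it held in eight of ten or more of these steps. For this step the sum is 14.4 kcal/mol and the barrier at ωB97M-V/def2-TZVP 15.2 kcal/mol: 0.8 kcal/mol apart, outside the allowance; without the median added the miss is 1.1 kcal/mol; this step is itself among the 435 steps counted.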